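Student: In this fragmentation of an N-methoxy amine, which bonds change along the way, and how high is the barrier?

Start with what the drawing shows. The reactant is `N#CC[N:7]([O:6][CH3:8])[CH3:5]`. The nitrogen N7 carries three groups: a cyanomethyl group, a methyl group whose carbon is C5, and a methoxy group bound through O6. The methoxy carbon is C8. One hydrogen on C5 is named H5, and one hydrogen on C8 is named H8. The products are `C=NCC#N`, `C=O` and `[H][H]`.

Now the bonds. N7-O6 breaks. C5-H5 breaks, and C8-H8 breaks as well. H8-H5 forms. C5-N7 rises to a double bond, and C8-O6 rises to a double bond too. At the transition state the reacting atoms form a ring of six atoms, running from H5 through C5, N7, O6 and C8 to H8.

What would one expect from the structures alone? The forecaster reasoned that a strong bond from carbon to hydrogen must be given up on each side of the ring. It reasoned also that the two hydrogens must come close to each other with poor overlap around the ring. The weak link between nitrogen and oxygen should help, and the emerging imine and carbonyl should help too. The forecaster thought the cyanomethyl group would make the lone pair on nitrogen a poorer donor, so it expected a costly step. On the sequence, the forecaster pictured the carbon next to oxygen as the natural hydride donor. The hydrogen on C8 should therefore leave before the hydrogen on C5. The forecaster assumed a reaction close to thermoneutral with a large climb, so the transition state should lie near the middle of the path. It expected a single continuous passage, with no hidden pause on the way.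

Before any number, two conventions. For the energies, the level is B3LYP-D3(BJ)/def2-SVP in the gas phase and the energies are given in electronic energy, unless something else is named; a barrier is counted from the minimum at the reactant end of the path. For the bonds, by bond order is meant the Wiberg bond order in the IAO basis, by charge the IAO charge.

Follow the path from the reactant end. A good place to stop is close to the top, where all four bonds that form or break can be inspected side by side: 51% into the stretch of the path in which the bonds change, the electronic energy at B3LYP-D3(BJ)/def2-SVP in the gas phase stands at 47.8 kcal/mol above the minimum at the reactant end of the path; H8-H5 is 1.09 Å long (bond order 0.23), C5-H5 is 1.25 Å long (0.62), N7-O6 is 2.12 Å long (0.45), C8-H8 is 1.26 Å long (0.62).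

Where does the saddle point itself lie? In the calculation, the transition state comes at 57% of the stretch of the path in which the bonds change. As to its position, the blind forecast that the transition state would be central holds: judged by how far the bond changes have come, the transition state is central.

Next comes the question of the two hydrogens. C8-H8 reaches half of its change at 56% of the stretch of the path in which the bonds change, and C5-H5 reaches half of its change at 56% of that stretch. Turning to the sequence: the blind forecast that C8-H8 would change before C5-H5 along the path does not hold: along the path C8-H8 and C5-H5 change together.

Then look at the product end, where the three fragments are to be found in the lengths: 98% into the stretch of the path in which the bonds change, the electronic energy at B3LYP-D3(BJ)/def2-SVP in the gas phase stands at 27.0 kcal/mol above the minimum at the reactant end of the path; H8-H5 is 0.76 Å long (bond order 0.91), C5-H5 is 1.91 Å long (0.05), N7-O6 is 2.29 Å long (0.03), C8-H8 is 2.03 Å long (0.04). The blind forecast that the path would run in one stage holds: the path has a single stage.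

Finally, how high is the climb? The path's own top corresponds to a 49.3 kcal/mol barrier in electronic energy above the minimum at the reactant end of the path at B3LYP-D3(BJ)/def2-SVP in the gas phase. A single-point energy on the same geometries yields a 57.1 kcal/mol barrier in electronic energy above the minimum at the reactant end of the path at ωB97M-V/def2-TZVP//B3LYP-D3(BJ)/def2-SVP in the gas phase. For the height, the blind forecast of 62.0 kcal/mol for the barrier in electronic energy above the minimum at the reactant end of the path at B3LYP-D3(BJ)/def2-SVP in the gas phase came out 12.7 kcal/mol too high.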